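`C[C@H:4]([C:9]#N)[C@H:6](N)[CH:5]=O`

The bonds to be made and broken, C5-C9, C6-C5 and C4-C9, are read from the labelled reaction `C[C@H:4]([C:9]#N)[C@H:6](N)[CH:5]=O>>C/[CH:4]=[CH:6]/N.N#[C:9][CH:5]=O`. This step is classed by the bonds that change in it: a carbon-carbon bond forms, two carbon-carbon bonds break and a carbon-carbon single bond becomes a double bond; the other members are steps that start from one molecule, taken from two public data sets and computed anew, that share this pattern. Of a structure only the changing bonds, and which of them have an atom in common, decide on membership; 10 non-hydrogen atoms is the largest member's size. The reactant `C[C@H:4]([C:9]#N)[C@H:6](N)[CH:5]=O` is a single open-chain aldehyde. Its aldehyde carbon C5 carries the oxygen and a hydrogen and is bonded to C6. C6 carries the amino group and a hydrogen and is bonded to C4. C4 carries the methyl group, a hydrogen and the cyano group, whose carbon is C9. Both C4 and C6 are stereocentres as drawn. The four reacting atoms run along the chain as C9, C4, C6, C5, with the methyl group and the amino group on the two middle atoms, and C5 and C9 stand three bonds apart. In this one step, C5-C9 forms, C4-C9 breaks, C6-C5 breaks and C6-C4 rises to a double bond. At the saddle point the reacting atoms C4, C6, C5 and C9 form a ring of four atoms. One molecule gives two. In `N#[C:9][CH:5]=O`, the new bond gives C5 the cyano group in place of C6, and C9 now has C5 as its carbon neighbour. In `C/[CH:4]=[CH:6]/N`, the new double bond joins C4, bearing the methyl group and a hydrogen, to C6, bearing the amino group and a hydrogen, and it is drawn trans. B3LYP-D3(BJ)/def2-SVP for energies, geometries and harmonic frequencies alike, an ideal gas at 298.15 K and 1 atm; in this class one molecule passes through the saddle point, and barriers count from the minimum at the reactant end of the path. From electronic to Gibbs free energy a barrier adds three changes: zero-point energy, thermal enthalpy, and entropy times minus the temperature. This step's barrier: 75.8 kcal/mol in electronic energy, 73.4 kcal/mol in free energy; the correction is -2.4 kcal/mol. The class is counted over 406 steps: their median correction is -2.1 kcal/mol, and four in five of them fall between -3.5 kcal/mol and -1.0 kcal/mol; the step told here lies inside that range. For a further step of the class: its electronic barrier less 2.1 kcal/mol, margin 1.4 kcal/mol: enough in at least four of five counted steps. What the median correction gives here, 73.7 kcal/mol, misses the computed 73.4 kcal/mol by 0.3 kcal/mol: inside the margin.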